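The problem concerns a single rearrangement step, `C[C:8](C)([CH2:1][OH:4])[CH2:7]N>>C[C:8](C)([OH:4])[CH2:1][CH2:7]N`. What is the barrier of this step, and how long are C1-C7, C8-O4, C8-C7 and C1-O4 at the transition state? The convention comes with the question: the level is B3LYP-D3(BJ)/def2-SVP in the gas phase and the energies are given in electronic energy, unless something else is named; a barrier is counted from the minimum at the reactant end of the path.

As drawn, C1 and C8 are neighbours and stay bonded on both sides of the arrow. The hydroxyl oxygen O4 sits on the methylene carbon C1 in the reactant and on C8, the carbon with two methyl groups, in the product. The aminomethyl carbon C7 goes the opposite way. Thus C1-O4 breaks and C8-C7 breaks, while C8-O4 forms and C1-C7 forms. The reacting atoms make up a ring of four atoms at the transition state. A solver has to settle what such an exchange costs and how far the two breaking bonds are stretched at the top.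

The forecaster reasoned, mistakenly, that nothing in the molecule could stabilise charge separation in the gas phase; in fact the amino group can stabilise positive charge on C7. It reasoned that a carbon-oxygen and a carbon-carbon bond would have to be broken to a large degree at the same moment, so the barrier should lie beyond thermal reach. The forecaster pictured the migrating oxygen roughly midway between its two carbons, so that its old bond should be stretched accordingly. The forecaster argued that the migrating carbon forms longer bonds, so its breaking bond should be stretched further than that of oxygen.

For the cost of the exchange, the calculation gives a 99.5 kcal/mol barrier in electronic energy above the minimum at the reactant end of the path at B3LYP-D3(BJ)/def2-SVP in the gas phase. On the height of the climb: the blind forecast of 70.0 kcal/mol for the barrier in electronic energy above the minimum at the reactant end of the path at B3LYP-D3(BJ)/def2-SVP in the gas phase came out 29.5 kcal/mol too low.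

The geometry comes next. The breaking bonds start from a C8-C7 distance of 1.55 Å at the reactant end of the path and a C1-O4 distance of 1.41 Å. The optimised saddle point has 2.18 Å for C1-C7 and 2.21 Å for C8-O4 and 2.34 Å for C8-C7 and 2.08 Å for C1-O4 at the transition state. The forecast of 2.10 Å for C8-C7 came out 0.24 Å too short. For the bond from carbon to oxygen, the forecast of 1.95 Å for C1-O4 came out 0.13 Å too short, which counts as a hit.

How far has each bond changed at that point? Here by bond order is meant the Wiberg bond order in the IAO basis, by charge the IAO charge. Among the breaking bonds, C8-C7 has covered 75% of the way to its product bond order at the transition state, and C1-O4 has covered 74% of the way to its product bond order. Among the forming bonds, C1-C7 has covered 33% of the way to its product bond order, and C8-O4 has covered 20% of the way to its product bond order. As for the course of the step, the path runs in one stage.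

The answer: a barrier of 99.5 kcal/mol in electronic energy above the minimum at the reactant end of the path at B3LYP-D3(BJ)/def2-SVP in the gas phase; C1-C7 at 2.18 Å and C8-O4 at 2.21 Å and C8-C7 at 2.34 Å and C1-O4 at 2.08 Å at the transition state.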